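Notes to self on this step: `COC(OC)[C@:7](C)([C:2](=[O:8])[O-:1])[N+:9]([O-])=[O:4]>>COC(OC)/[C:7](C)=[N+:9](/[O-])[O-:4].[C:2](=[O:8])=[O:1]`.

On seeing these structures the forecaster thought of the electron pair that C2-C7 would leave behind on C7. It reasoned that this pair would spread onto the nitro group and would avoid sitting on C7 as a bare carbanion.

The step drawn here, read from left to right, is a loss of carbon dioxide from a nitroacetate anion.

Reading the drawing: C7 carries a methyl group, a dimethoxymethyl group, the carboxylate through C2 and the nitro group through N9. C2-C7 is drawn as breaking, and no bond is drawn as forming. On the right, C7-N9 rises to a double bond and N9-O4 drops to a single bond, with a negative charge on O4. O1-C2 rises to a double bond, and C2 leaves with O1 and O8 as neutral carbon dioxide. Each side carries one net negative charge.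

The forecaster judged the nitro group to be an excellent acceptor for the charge developing on C7. It argued that this should make the loss of carbon dioxide easy. The forecaster concluded that the two carbon groups on C7 would be mild accelerators. It thought that C7 would flatten on departure. The forecaster assumed that the polar medium would stabilise the charge spread over two oxygens at least as well as the carboxylate. The forecaster inferred a definite figure for the barrier from all of this. It pictured C2-C7 at the saddle point as stretched beyond a normal single bond but still unsevered. The forecaster reasoned that the stabilisation on the nitro group would develop in step with the stretching. It concluded that the transition state should be central.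

Now the calculation. Its saddle point carries a single imaginary frequency of 341i cm-1. The path has a single stage.

In the optimised structures the breaking bond has C2-C7 measuring 1.60 Å at the reactant end of the path and C2-C7 measuring 2.24 Å at the transition state. The forecast of 2.05 Å for C2-C7 proved 0.19 Å too short.

For the electronic side of the picture, by bond order is meant the Wiberg bond order in the IAO basis, by charge the IAO charge, at B3LYP-D3(BJ)/ma-def2-SVP (with p functions on hydrogen). The carboxyl carbon has a charge of 0.51 e on C2 at the reactant end of the path and a charge of 0.62 e on C2 at the transition state. Its neighbour has a charge of 0.02 e on C7 at the reactant end of the path and a charge of -0.08 e on C7 at the transition state.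

The breaking bond keeps a bond order of 0.24 for C2-C7. On the departing carbon dioxide stand a bond order of 1.78 for O1-C2 and a bond order of 1.78 for C2-O8. The nitro end shows a bond order of 1.23 for C7-N9 and a bond order of 1.29 for N9-O4. C2-C7 stands at 71% of its change in bond order. As to where the saddle point sits on the path, the blind forecast that the transition state would be central does not hold: the saddle point is late.

Energies next: the level is ωB97M-V/def2-TZVP//B3LYP-D3(BJ)/ma-def2-SVP (with p functions on hydrogen) in a conductor-like polarizable continuum model of water, the energies are given in enthalpy and a barrier is counted from the reactant at its lowest located minimum, unless something else is named; the geometries were optimised in that medium too. The balance of the whole step comes out as a 10.8 kcal/mol reaction energy at ωB97M-V/def2-TZVP//B3LYP-D3(BJ)/ma-def2-SVP (with p functions on hydrogen) in a conductor-like polarizable continuum model of water, in enthalpy, between the separate, relaxed molecules of the two sides. On the effect of the continuum, going from the gas phase to a conductor-like polarizable continuum model of water at B3LYP-D3(BJ)/ma-def2-SVP (with p functions on hydrogen), both on the geometries optimised in a conductor-like polarizable continuum model of water, in electronic energy, raises the barrier, counted from the reactant at its lowest located minimum, by 5.3 kcal/mol. Going from the gas phase to a conductor-like polarizable continuum model of dichloromethane at B3LYP-D3(BJ)/ma-def2-SVP (with p functions on hydrogen), both on the geometries optimised in a conductor-like polarizable continuum model of water, in electronic energy, raises the barrier, counted from the reactant at its lowest located minimum, by 4.7 kcal/mol. At this level, the forecaster's guess that the polar medium would stabilise the spread charge at least as well as the carboxylate does not hold for the saddle point.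

On the height of the climb, on the geometries optimised at B3LYP-D3(BJ)/ma-def2-SVP (with p functions on hydrogen), the saddle point's and those of the minima on both sides, the barrier in enthalpy above the reactant at its lowest located minimum in a conductor-like polarizable continuum model of water comes to 10.4 kcal/mol at B3LYP-D3(BJ)/ma-def2-SVP (with p functions on hydrogen), 8.7 kcal/mol at B3LYP-D3(BJ)/def2-TZVP, 13.2 kcal/mol at M06-2X/def2-TZVP, 13.7 kcal/mol at ωB97X-D/def2-TZVP and 14.9 kcal/mol at ωB97M-V/def2-TZVP. The blind forecast of 21.0 kcal/mol for the barrier in enthalpy above the reactant at its lowest located minimum at ωB97M-V/def2-TZVP//B3LYP-D3(BJ)/ma-def2-SVP (with p functions on hydrogen) in a conductor-like polarizable continuum model of water proved 6.1 kcal/mol too high.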